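`C/[CH:7]=[CH:4]/[CH:11]=[CH:2]\[CH:6]=[CH:10]/[CH3:1]>>C[CH2:7]/[CH:4]=[CH:11]\[CH:2]=[CH:6]/[CH:10]=[CH2:1]`

`CO/[CH:7]=[CH:4]/[CH:11]=[CH:2]\[CH:6]=[CH:10]/[CH3:1]>>CO[CH2:7]/[CH:4]=[CH:11]\[CH:2]=[CH:6]/[CH:10]=[CH2:1]`

The two reactions drawn here belong to one class: read from left to right, each is a [1,7]-sigmatropic hydrogen shift.

The single change sits on C7: a methyl group in the methyl member, a methoxy group in the methoxy member, joined to C7 through its oxygen. The rest of the drawing is identical. Each reactant is an open chain with three conjugated double bonds, and C7 stands at one end of that run. At the other end, C1 is a methyl carbon on C10, and it carries H1. In both members the H1-C1 bond breaks and the H1-C7 bond forms. C4-C7 drops to a single bond, C11-C4 rises to a double bond, C2-C11 drops to a single bond, C6-C2 rises to a double bond, C10-C6 drops to a single bond and C1-C10 rises to a double bond. The changed group therefore sits directly on an atom that gains a bond. Each product is a conjugated triene with a methylene end at C1. C7 is now a saturated carbon bearing the former H1 and the methyl or methoxy group.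

The zero of both barriers is the reactant at its lowest located minimum; all barriers here are electronic energies in the gas phase; the geometries come from B3LYP-D3(BJ)/def2-SVP for both levels; at 1.0 kcal/mol or less a gap counts as too close to call.

At B3LYP-D3(BJ)/def2-SVP the calculation gives 24.5 kcal/mol for the methyl member and 27.9 kcal/mol for the methoxy member; the gap is 3.4 kcal/mol, and the lower barrier is the methyl member's.

The barriers at B3LYP-D3(BJ)/def2-TZVP are 26.4 kcal/mol for the methyl member and 29.4 kcal/mol for the methoxy member; the methyl member's is the lower by 3.0 kcal/mol.

The change from B3LYP-D3(BJ)/def2-SVP to B3LYP-D3(BJ)/def2-TZVP moves the methyl member's barrier by +1.9 kcal/mol and the methoxy member's by +1.5 kcal/mol; with its sign, as the methoxy member's barrier less the methyl member's, the gap reads +3.4 kcal/mol and then +3.0 kcal/mol: a move of 0.4 kcal/mol.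

With 169 pairs of 71 reactions of this class counted, barriers move by 2.1 kcal/mol in the median, gaps by 0.2 kcal/mol, each taken without its sign; in eight of ten pairs the gap moves by 0.4 kcal/mol at most; the order that is called at B3LYP-D3(BJ)/def2-SVP, in 106 pairs, stands at B3LYP-D3(BJ)/def2-TZVP in 92, is turned round in none and is too close to call in 14; the class's count takes in this pair too.

For a further pair of this class, the gap at B3LYP-D3(BJ)/def2-TZVP is usually found within 0.4 kcal/mol of the gap at B3LYP-D3(BJ)/def2-SVP; a single barrier is another matter: its median move, 2.1 kcal/mol, is at least twice the gap's, 0.2 kcal/mol; these numbers leave aside how near either level comes to the truth.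

Worked on this pair: a move of 0.4 kcal/mol, within the allowance of 0.4 kcal/mol; the methyl member has the lower barrier at B3LYP-D3(BJ)/def2-SVP and at B3LYP-D3(BJ)/def2-TZVP alike: the order holds.

How often such an estimate holds was counted on some computed cases of the class; for further cases it may hold less often.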